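`C[C:5](=[CH2:8])[C:7](C(=O)C(F)(F)F)=[N+:2]=[N-:1]`

On the left-hand structure, C7 is the diazo carbon and also carries a ketone whose carbonyl carbon bears a trifluoromethyl group; next door, C5 carries a methyl group and is doubly bonded to the methylene end, C8. The step as drawn, with its labels, is `C[C:5](=[CH2:8])[C:7](C(=O)C(F)(F)F)=[N+:2]=[N-:1]>>C[C:5]1=[C:7](C(=O)C(F)(F)F)[N:2]=[N:1][CH2:8]1`. The step drawn here, read from left to right, is a 1,5-electrocyclisation of a vinyldiazo compound to a 3H-pyrazole.

The molecule on the left is an open chain in which a vinyl unit, C8 and C5, is attached to the diazo carbon. Its diazo unit is drawn with a formal plus charge on the inner nitrogen, N2, and a formal minus charge on the terminal nitrogen, N1. The molecule on the right is a neutral five-membered ring of three carbons and two nitrogens. C8-N1 is the new bond: it joins the methylene end to the terminal nitrogen and closes the ring. The drawing shows no bond lost outright between any pair of atoms. C8-C5 drops to a single bond, and C5-C7 rises to a double bond. The double bond from the diazo carbon to the inner nitrogen is drawn single on the product side, and both formal charges are gone. C8 is now the one ring atom with no double bond to a neighbour. The ketone and the methyl group now stand on the two carbons of the new ring double bond.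

In this class one molecule becomes another; each reaction energy is the difference between the reactant and the product, each at its lowest located minimum: what the product side has, less what the reactant side has; the geometries, the harmonic frequencies and the energies all come from one level, B3LYP-D3(BJ)/def2-SVP in the gas phase; free energies are for ideal gases at 298.15 K, each species at 1 atm. This step's reaction energy: -3.2 kcal/mol in electronic energy, -2.3 kcal/mol in free energy; the correction is +0.9 kcal/mol. The entropy term alone comes to +0.6 kcal/mol: as many molecules leave as entered, and what changes is mostly vibration; the remaining +0.3 kcal/mol of the correction comes from zero-point energy and thermal enthalpy. Across all classes, over 14,077 computed steps in which one molecule becomes another (none larger than 26 non-hydrogen atoms), the corrections have their median at 0.0 kcal/mol; -1.7 kcal/mol to +2.8 kcal/mol holds four in five; where no class is known, nothing is added to the electronic reaction energy; keep a margin of 2.8 kcal/mol. In this class by itself 97 steps are counted: a median correction of +1.8 kcal/mol, with four in five from +1.0 kcal/mol to +2.4 kcal/mol; this step's own correction lies under that range. For a further step of the class: add 1.8 kcal/mol to its electronic reaction energy to obtain the one in free energy; margin 0.8 kcal/mol, that range's farthest reach from its median; both margins are on the correction between the two kinds of energy, neither on the level's own error. Here the rule by the count of molecules leaves -3.2 kcal/mol as it stands, and the calculation gives -2.3 kcal/mol: a gap of 0.9 kcal/mol, inside that rule's margin of 2.8 kcal/mol. Worked with the class's median, -3.2 kcal/mol plus 1.8 kcal/mol comes to -1.4 kcal/mol, 0.9 kcal/mol from the computed -2.3 kcal/mol, outside the class's margin of 0.8 kcal/mol; on this step neither rule is the closer.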